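How much bonding does the silicon atom keep at the saddle point of `C/[CH:7]=[CH:1]/[CH2:5][Si:9](F)(F)F>>C[C@H:7]([CH:1]=[CH2:5])[Si:9](F)(F)F`, and what does that point cost?

The step drawn here, read from left to right, is a 1,3-silyl shift of an allylsilane.

What can the drawing tell us? Si9 carries three fluorines and stands on the methylene carbon C5, which is joined to C1. C1 is double-bonded to C7, and C7 bears a methyl group. On the right, Si9 stands on C7, which keeps its methyl group, and C5 is a terminal methylene. The Si9-C7 bond forms and the Si9-C5 bond breaks. In the same step, C1-C7 drops to a single bond and C5-C1 rises to a double bond.

How long are the two silicon-carbon contacts at the saddle point? The two ends of the path set the scale, with an Si9-C5 distance of 1.85 Å at the reactant end of the path and an Si9-C7 distance of 1.86 Å at the product end of the path. The optimised structure in between has Si9-C7 at 2.16 Å and Si9-C5 at 2.16 Å at the transition state.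

A distance is one thing, a bond order another. By bond order is meant the Wiberg bond order in the IAO basis, by charge the IAO charge, at B3LYP-D3(BJ)/def2-SVP. The calculation assigns an Si9-C7 bond order of 0.36 at the transition state and an Si9-C5 bond order of 0.36. And the carbon chain? Its two links show a C1-C7 bond order of 1.29 and a C5-C1 bond order of 1.27.

How far has each silicon bond travelled? Si9-C7 has covered 42% of the way to its product bond order, and Si9-C5 has covered 59% of the way to its product bond order. On average the two forming and breaking bonds stand at 50% of their change in bond order, with a synchronicity of 0.83 at the transition state. Where does that place the structure between the two sides? The saddle point is central, and the path runs in one stage.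

Does charge shift as well? For silicon, the calculation places 1.77 e on Si9 at the reactant end of the path and 1.77 e on Si9 at the transition state. The carbon that holds silicon on the left has -0.58 e on C5 at the reactant end of the path beside -0.48 e on C5 at the transition state. The carbon that receives it has -0.12 e on C7 at the reactant end of the path beside -0.29 e on C7 at the transition state.

That leaves the price. Energies are given in free energy (harmonic, 1 M) at PBE0-D3(BJ)/def2-TZVP//B3LYP-D3(BJ)/def2-SVP in the gas phase, unless something else is named, and a barrier is counted from the reactant at its lowest located minimum. Reaching the saddle point takes a barrier of 46.4 kcal/mol in free energy (harmonic, 1 M) above the reactant at its lowest located minimum at PBE0-D3(BJ)/def2-TZVP//B3LYP-D3(BJ)/def2-SVP in the gas phase. And where does the step end? The two sides stand apart by a 4.9 kcal/mol reaction energy in free energy (harmonic, 1 M) between the separate, relaxed molecules of the two sides at PBE0-D3(BJ)/def2-TZVP//B3LYP-D3(BJ)/def2-SVP in the gas phase.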